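Note to self, one step worth keeping: `C=C[C:1]#[N+:5][O-:8].CN(c1ccccc1)[C:9]#[N:6]>>C=C[c:1]1[n:5][o:8][c:9](N(C)c2ccccc2)[n:6]1`. The step drawn here, read from left to right, is a 1,3-dipolar cycloaddition of a nitrile oxide to a cyano group.

Reacting atoms, left side. The nitrile oxide `C=C[C:1]#[N+:5][O-:8]` has its three-atom unit in the order C1, N5, O8, with a formal plus charge on N5 and a formal minus charge on O8. C1 carries a vinyl group. The other molecule, `CN([C:9]#[N:6])c1ccccc1`, brings the cyano group, C9 and N6, drawn as a triple bond. C9 carries an amino nitrogen, and that nitrogen has a methyl group and a phenyl ring on it. Neither reacting carbon has a hydrogen on it.

Right side: one molecule, `C=C[c:1]1[n:5][o:8][c:9](N(C)c2ccccc2)[n:6]1`, with a ring of five atoms. Two bonds are new, and each joins the two reactants: C1-N6 forms between the carbon of the nitrile oxide and the cyano nitrogen, and O8-C9 forms between the oxygen of the nitrile oxide and the cyano carbon. Nothing is drawn as broken outright. C1-N5 and N6-C9, both triple on the left, are ring bonds on the right, each a double bond in a Kekulé drawing of the ring. The formal charges on N5 and O8 are absent from the right side.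

The class is one in which two molecules become one; for both reaction energies the reactant side's energy is taken off the product side's: a difference between the separate, relaxed molecules of the two sides; the geometries, the harmonic frequencies and the energies all come from one level, B3LYP-D3(BJ)/def2-SVP in the gas phase. This step's reaction energy: -61.0 kcal/mol in electronic energy, -56.7 kcal/mol with zero-point energy; the correction is +4.3 kcal/mol. The correction is a change in zero-point energy, the energy that every vibration keeps even at absolute zero: one molecule made from two has more vibrations than the two had together. Class aside, over 22,029 computed steps in which two molecules become one, none larger than 28 non-hydrogen atoms, the correction has a median of +4.5 kcal/mol, and four in five lie between +3.4 kcal/mol and +5.6 kcal/mol; for a step whose class is not counted, that gives: electronic reaction energy plus 4.5 kcal/mol, margin 1.1 kcal/mol. That count is mostly of cycloadditions, though, and a whole class of any kind can lie outside its margin. In this class by itself 66 steps are counted: a median correction of +4.1 kcal/mol, with four in five from +3.7 kcal/mol to +5.3 kcal/mol; this step lies inside that range. The class's rule gives a further step's reaction energy with zero-point energy as its electronic reaction energy plus 4.1 kcal/mol, give or take 1.2 kcal/mol, as far as that range reaches from the median; it is the correction's spread that the margin measures: how accurate the reaction energy is at this level is another matter. For this step the count of molecules alone leads to -56.5 kcal/mol, the calculation to -56.7 kcal/mol: a gap of 0.2 kcal/mol, inside the count's margin of 1.1 kcal/mol. By the class's median, -61.0 kcal/mol plus 4.1 kcal/mol, the estimate for this step is -56.9 kcal/mol: a gap of 0.2 kcal/mol to the computed -56.7 kcal/mol, inside the class's margin of 1.2 kcal/mol; on this step neither rule is the closer.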